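Begin with what the drawing itself can vouch for: `C/[N+:2]([O-:4])=[CH:3]/c1cccs1.CS[C:8]#[CH:6]>>CS[C:8]1=[CH:6][C@H:3](c2cccs2)[N:2](C)[O:4]1`. In the first partner, N2 carries a methyl group and a positive formal charge, and it is joined to O4, which carries a negative one. C3 carries a hydrogen and a thiophene ring, attached through the ring carbon beside sulfur. In the second partner, C8 carries the methylthio group, and C6, the other end of the triple bond, carries a hydrogen. On the right of the arrow, C3-C6 and O4-C8 are new bonds, and C3-N2 drops to a single bond. C6-C8 is drawn triple on the left and double on the right. The atoms N2, C3, C6, C8 and O4 make up a ring of five.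

As drawn, from left to right, this step is a 1,3-dipolar cycloaddition of a nitrone to an alkyne.

What has to be known next? How high is the saddle point between these two ends? And when somebody quotes "the barrier", what exactly is being quoted: which energy, counted from where, by which method? A number is worth nothing until those terms are fixed.

Here the level is ωB97M-V/def2-TZVP//B3LYP-D3(BJ)/def2-SVP in the gas phase, energies are told in electronic energy and a barrier is measured from the complex of the two partners, save where something else is named. On these terms, the calculation gives a 22.6 kcal/mol barrier at ωB97M-V/def2-TZVP//B3LYP-D3(BJ)/def2-SVP in the gas phase, in electronic energy, above the complex of the two partners.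

Does that figure survive a change of method? The test is to keep the geometries and alter the level alone. Level after level on the same structures (the saddle point and the minima on both sides, from B3LYP-D3(BJ)/def2-SVP), the barrier in electronic energy above the complex of the two partners in the gas phase reads 20.7 kcal/mol at B3LYP-D3(BJ)/def2-SVP, 24.0 kcal/mol at M06-2X/def2-TZVP, 24.1 kcal/mol at ωB97X-D/6-311+G(d,p), 25.4 kcal/mol at ωB97X-D/def2-TZVP and 22.6 kcal/mol at ωB97M-V/def2-TZVP.

How far does each of three of these readings stand from the level that produced the geometries? Taking them one at a time, in electronic energy in the gas phase, the change from B3LYP-D3(BJ)/def2-SVP to M06-2X/def2-TZVP//B3LYP-D3(BJ)/def2-SVP raises the barrier, counted from the complex of the two partners, by 3.3 kcal/mol. Next, in electronic energy in the gas phase, the change from B3LYP-D3(BJ)/def2-SVP to ωB97X-D/6-311+G(d,p)//B3LYP-D3(BJ)/def2-SVP raises the barrier, counted from the complex of the two partners, by 3.4 kcal/mol. Then, in electronic energy in the gas phase, the change from B3LYP-D3(BJ)/def2-SVP to ωB97X-D/def2-TZVP//B3LYP-D3(BJ)/def2-SVP raises the barrier, counted from the complex of the two partners, by 4.7 kcal/mol.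

One question remains: where does the step lead, once the ring is closed? The step has a -37.2 kcal/mol reaction energy at ωB97M-V/def2-TZVP//B3LYP-D3(BJ)/def2-SVP in the gas phase, in electronic energy, between the minima at the two ends of the path. It also has a -31.0 kcal/mol reaction energy at B3LYP-D3(BJ)/def2-SVP in the gas phase, in electronic energy, between the minima at the two ends of the path.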